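`CO/[CH:5]=[CH:7]/[CH:8]=[CH:4]/C.N#C[C:6]#[CH:1]>>CO[C@@H:5]1[CH:7]=[CH:8][C@H:4](C)[C:6](C#N)=[CH:1]1`

`C/[CH:4]=[CH:8]/[CH:7]=[CH:5]/CO.N#C[C:6]#[CH:1]>>C[C@@H:4]1[CH:8]=[CH:7][C@H:5](CO)[CH:1]=[C:6]1C#N`

One class holds both reactions shown: taken from left to right as drawn, either one is a Diels-Alder reaction with an alkyne as the dienophile.

The methoxy member and the hydroxymethyl member share their alkyne, whose terminal carbon is C1 and whose other carbon, C6, bears the cyano group, and they share a diene chain of C4, C8, C7 and C5, with a methyl group on C4. On the left-hand side of each reaction stand two separate molecules, the open-chain diene and the alkyne; on the right-hand side stands one molecule, with a six-membered ring of C5, C7, C8, C4, C6 and C1. The right-hand side has two bonds that the left-hand side has not: C4-C6 and C5-C1. No link between two atoms is gone; what is gone is multiple-bond character: C4-C8 and C7-C5 drop to single bonds, C8-C7 rises to a double bond, and C6-C1, triple on the left-hand side, is double on the right-hand side. The one group that is changed stands on C5: a methoxy group, attached through its oxygen, in the methoxy member, and a hydroxymethyl group, attached through its carbon, in the hydroxymethyl member. On either side the group stands on an atom whose bonds change: on the left-hand side C5 is an end of the diene chain, on the right-hand side a ring carbon joined to C1 and C7.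

The reaction energies compared are electronic ones, for the gas phase; a difference of 1.0 kcal/mol or less is too close to call; above that, the lower reaction energy is the more negative or less positive one; one definition serves both members: right-hand side less left-hand side, taken between the separate, relaxed molecules of the two sides; the structures of reactants and products were optimised once, at B3LYP-D3(BJ)/def2-SVP, and both levels use them.

The methoxy member's reaction energy at B3LYP-D3(BJ)/def2-SVP amounts to -59.1 kcal/mol, the hydroxymethyl member's to -65.9 kcal/mol; the two differ by 6.8 kcal/mol, with the hydroxymethyl member the lower.

For the reaction energy at ωB97M-V/def2-TZVP the calculation returns -61.6 kcal/mol for the methoxy member and -66.9 kcal/mol for the hydroxymethyl member, so that the hydroxymethyl member lies 5.3 kcal/mol lower.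

The difference, the hydroxymethyl member's reaction energy less the methoxy member's, is itself a reaction energy: that of a formal exchange, the hydroxymethyl member's reaction run forwards and the methoxy member's run backwards.

On going from B3LYP-D3(BJ)/def2-SVP to ωB97M-V/def2-TZVP the reaction energy of the methoxy member shifts by -2.5 kcal/mol, the one of the hydroxymethyl member by -1.0 kcal/mol; with its sign, the difference is -6.8 kcal/mol before and -5.3 kcal/mol after the change, 1.5 kcal/mol apart.

Within the class (112 counted pairs from 157 reactions), the median shift of a reaction energy is 2.5 kcal/mol in size, the median change of a difference 0.5 kcal/mol; eight in ten differences change by 1.4 kcal/mol or less; ranking is possible at B3LYP-D3(BJ)/def2-SVP for 92 pairs: at ωB97M-V/def2-TZVP the ranking comes out the same in 81, opposite in none, too close to call in 11; this pair was itself counted for the class.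

In the case of one more pair from this class, take the difference as it stands at B3LYP-D3(BJ)/def2-SVP and use that value at ωB97M-V/def2-TZVP: eight pairs out of ten stay within 1.4 kcal/mol; in 81 of the 92 ranked pairs the lower member stays the same; one reaction energy alone shifts by 2.5 kcal/mol in the median, at least double the 0.5 kcal/mol of a difference; the counts compare one setting with the other and give no verdict on either level.

This pair: a change of 1.5 kcal/mol in the difference, outside the 1.4 kcal/mol that covers eight pairs in ten; at B3LYP-D3(BJ)/def2-SVP as at ωB97M-V/def2-TZVP, the lower reaction energy belongs to the hydroxymethyl member.

How often such an estimate holds was counted on some computed cases of the class; for further cases it may hold less often.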